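`C[C@:9]1([N+](=O)[O-])[CH:5]=[CH:6][O:8]1>>C/[C:9]([N+](=O)[O-])=[CH:5]/[CH:6]=[O:8]`

`C[C@@:9]1(c2c(F)c(F)c(F)c(F)c2F)[CH:5]=[CH:6][O:8]1>>C/[C:9](c1c(F)c(F)c(F)c(F)c1F)=[CH:5]/[CH:6]=[O:8]`

One class holds both reactions shown: taken from left to right as drawn, either one is a four-electron ring opening of a 2H-oxete.

The nitro member and the pentafluorophenyl member both have on the left-hand side a four-membered ring of three carbons and one oxygen, and that ring holds one carbon-carbon double bond. The atoms carry the same labels in both members: O8 is bonded to C9 and to C6, C6 is doubly bonded to C5, and C5 is bonded to C9. C9 is the saturated ring carbon, with four single bonds. The right-hand side of each reaction is an open chain with the atoms in the order C9, C5, C6, O8, and it ends in an aldehyde. The O8-C9 bond is gone on that side. The C5-C9 bond rises to a double bond, the O8-C6 bond rises to a double bond, and the C6-C5 bond drops to a single bond. The one group that is changed stands on C9. In the nitro member it is the nitro group, bonded through its nitrogen. In the pentafluorophenyl member it is the pentafluorophenyl group, a six-membered carbon ring with five fluorines, bonded through a ring carbon. On the left-hand side this group sits on C9, an atom whose bond to O8 is broken. On the right-hand side it sits on that same atom, now a carbon of the C5-C9 double bond.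

Lower means more negative or less positive, and a lower member is named only where the two differ by more than 1.0 kcal/mol; what is compared throughout is the electronic reaction energy at B3LYP-D3(BJ)/def2-SVP; structures are not part of the comparison: reactants and products are the gas-phase ones in both media; both reaction energies are defined alike: the difference between the reactant and the product, each at its lowest located minimum, with the left-hand side subtracted. The reaction energies in the gas phase are -25.1 kcal/mol (the nitro member) and -29.2 kcal/mol (the pentafluorophenyl member); the difference comes to 4.1 kcal/mol, and the lower value belongs to the pentafluorophenyl member. In a conductor-like polarizable continuum model of toluene the nitro member shows a reaction energy of -25.4 kcal/mol, the pentafluorophenyl member one of -30.2 kcal/mol; the difference comes to 4.8 kcal/mol, and the lower value belongs to the pentafluorophenyl member. On paper, the pentafluorophenyl member's reaction forwards and the nitro member's backwards add up to an exchange, whose energy is the pentafluorophenyl member's reaction energy less the nitro member's. Between the gas phase and the conductor-like model of toluene the shifts in reaction energy are -0.3 kcal/mol for the nitro member, -1.0 kcal/mol for the pentafluorophenyl member; the difference reads -4.1 kcal/mol in the gas phase and -4.8 kcal/mol in the conductor-like model of toluene and so changes by 0.7 kcal/mol. In this class, where 368 pairs of 264 reactions are counted, a reaction energy shifts by 0.5 kcal/mol in the median, a difference by 0.3 kcal/mol (sizes only); eight in ten differences change by 0.6 kcal/mol at most; of 303 pairs with a lower member in the gas phase, that member is still the lower in the conductor-like model of toluene in 295, the other one in none, and the call is too close in 8; this pair was itself counted. Given a further pair from this class, the difference in the conductor-like model of toluene can be put equal to the one in the gas phase, a rule that is off by 0.6 kcal/mol or less eight times out of ten; the ranking is kept in 295 of 303 ranked pairs; for a single reaction energy the median shift is 0.5 kcal/mol, above the difference's 0.3 kcal/mol yet under two times that; the 0.6 kcal/mol reflects how the differences scatter, not how accurate the continuum model is. In this pair the difference changes by 0.7 kcal/mol, outside the rule's 0.6 kcal/mol; and the pentafluorophenyl member keeps the lower reaction energy from the gas phase to the conductor-like model of toluene.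

How often such an estimate holds was counted on some computed cases of the class; for further cases it may hold less often.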